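Which bonds change in the step below, and how high is its barrier? In `CC[C@@:7]1(c2ccccc2F)[CH2:3][C:9](=O)[O:4]1>>CC[C:7](c1ccccc1F)=[CH2:3].O=[C:9]=[O:4]`, C7 bears an ethyl group and an ortho-fluorophenyl group, and it is also bonded to C3 and O4. The step drawn here, read from left to right, is a loss of carbon dioxide from a beta-lactone ([2+2] cycloreversion to an alkene).

The reactant `CC[C@@:7]1(c2ccccc2F)[CH2:3][C:9](=O)[O:4]1` has a ring of four atoms: C7, C3, C9 and O4. C3 is a methylene carbon that links C7 to C9 and carries two hydrogens. C9 is the carbonyl carbon of the lactone: it bears an oxygen outside the ring by a double bond, and it is singly bonded to C3 and to the ring oxygen O4. O4 links C9 back to C7. C7 carries no hydrogen and is drawn with a defined configuration. The ethyl group is joined to C7 through its methylene carbon. The fluorine atom stands on the benzene ring carbon adjacent to the one bonded to C7.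

Two ring bonds break, C3-C9 and C7-O4, and these two share no atom. The remaining two ring bonds each rise to a double bond: C3-C7 and O4-C9. The ethyl group, the ortho-fluorophenyl group and the hydrogens on C3 keep their bonds as drawn, and the oxygen outside the ring stays on C9.

One molecule gives two. The alkene `CC[C:7](c1ccccc1F)=[CH2:3]` has its new double bond between C7, which still bears the ethyl and ortho-fluorophenyl groups and is no longer a stereocentre, and C3, now a terminal methylene carbon. C9 is the central carbon of carbon dioxide, `O=[C:9]=[O:4]`, with a double bond to each oxygen.

B3LYP-D3(BJ)/def2-SVP, gas phase, for energies, geometries and harmonic frequencies alike; in this class one molecule passes through the saddle point, and both barriers count from the reactant at its lowest located minimum. Vibrations keep half a quantum each even at absolute zero: the zero-point energy; its change on the way to the saddle point goes into the barrier. This reaction's barrier: 35.1 kcal/mol in electronic energy, 32.8 kcal/mol with zero-point energy; the correction is -2.3 kcal/mol. Over 170 counted reactions of the class: a median of -2.4 kcal/mol, -2.8 kcal/mol to -2.0 kcal/mol for four in five. What to try on a further reaction of the class: take off 2.4 kcal/mol, allow a margin of 0.4 kcal/mol; at least four cases in five stayed inside that. What the median correction gives here, 32.7 kcal/mol, misses the computed 32.8 kcal/mol by 0.1 kcal/mol: inside the margin.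

How often such an estimate holds was counted on some computed cases of the class; for further cases it may hold less often.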